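Start with the drawn structures. The methyl member is `C[NH:5][CH2:4][CH:1]=[O:7]` and the hydrogen member is `[CH:1](=[O:7])[CH2:4][NH2:5]`. Each is an amino aldehyde in which the formyl carbon C1 carries H1 and O7, the methylene carbon C4 is joined to C1, and the nitrogen N5 is joined to C4 and carries H5. The whole step for the methyl member is `C[NH:5][CH2:4][CH:1]=[O:7]>>[O+:7]#[C-:1].C[N:5]=[CH2:4].[H][H]`. Reading it off, C1-H1 breaks, N5-H5 breaks and C4-C1 breaks, while H5-H1 forms as the bond of dihydrogen. What remains is carbon monoxide and an imine built on C4 and N5. At the saddle point five of the six named atoms form a ring, and O7 stands outside it.

The one change sits on N5, an atom that gives up a bond in the step. The group itself keeps all its bonds.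

From the structures alone, the forecaster reasoned that the group could act only through its electronic influence on the nitrogen and on the growing carbon-nitrogen double bond. It reasoned that a methyl group would push electron density toward the nitrogen lone pair, and that this push should help to expel carbon monoxide. The forecaster expected the imine with the extra substituent to be stabilised, and it thought that part of this gain would already be felt along the path. A somewhat weaker bond from nitrogen to hydrogen was expected to help as well. The forecaster judged that a less acidic H5 would count against the methyl member, but it thought that this would be the minor effect. The forecaster therefore expected the methyl member to have the lower barrier, by a small gap.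

For everything that follows, the level is ωB97M-V/def2-TZVP//B3LYP-D3(BJ)/def2-SVP in the gas phase and the energies are given in electronic energy, unless something else is named; a barrier is counted from the minimum at the reactant end of the path. On the order of the two barriers, the blind forecast that the methyl member would have the lower barrier holds: the barrier in electronic energy above the minimum at the reactant end of the path at ωB97M-V/def2-TZVP//B3LYP-D3(BJ)/def2-SVP in the gas phase for the methyl member, 70.1 kcal/mol, is lower than that for the hydrogen member, 71.6 kcal/mol. In the calculation, the barrier in electronic energy above the minimum at the reactant end of the path at ωB97M-V/def2-TZVP//B3LYP-D3(BJ)/def2-SVP in the gas phase of the methyl member lies 1.5 kcal/mol below that of the hydrogen member. As to its size, the blind forecast of 1.5 kcal/mol for the gap by which the methyl member would lie below the other, both barriers taken in electronic energy above the minimum at the reactant end of the path at ωB97M-V/def2-TZVP//B3LYP-D3(BJ)/def2-SVP in the gas phase, came out exactly right, which counts as a hit.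

Now the two saddle points, for which bond orders are Wiberg bond orders in the IAO basis, at B3LYP-D3(BJ)/def2-SVP. The bond next to the changed group is N5-H5, and its partner in the new bond is H1. In the first case, at the transition state of the methyl member, H5-H1 is less advanced than C1-H1. Likewise, at the transition state of the hydrogen member, C1-H1 is further along than H5-H1. Along the path, the transition state is central in both members. Set side by side, the two members are about the same in the H5-H1 distance, the C1-H1 distance, the N5-H5 distance, the C4-C1 distance, the mean share of their change in bond order that the four forming and breaking bonds have made and the synchronicity, all at the transition state.

The ends of the path come next: the reaction energy in electronic energy between the minima at the two ends of the path at ωB97M-V/def2-TZVP//B3LYP-D3(BJ)/def2-SVP in the gas phase for the methyl member, 28.2 kcal/mol, is lower than that for the hydrogen member, 32.2 kcal/mol. With the geometry's own method the optimised structures yield a barrier for the methyl member of 65.7 kcal/mol in electronic energy above the minimum at the reactant end of the path at B3LYP-D3(BJ)/def2-SVP in the gas phase. The companion value is a barrier for the hydrogen member of 66.9 kcal/mol in electronic energy above the minimum at the reactant end of the path at B3LYP-D3(BJ)/def2-SVP in the gas phase.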